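The bonds to be made and broken are named by the atom labels of the reaction `CC[C:4](C(=O)OC)=[N+:2]=[N-:6].C1[CH:7]=[CH:3]1>>CC[C@:4]1(C(=O)OC)[N:2]=[N:6][C@H:3]2C[C@@H:7]12`. The step drawn here, read from left to right, is a 1,3-dipolar cycloaddition of a diazo compound to an alkene. The diazo compound is a methyl ester: C4 carries an ethyl group and the ester group, has no hydrogen, and is doubly bonded to N2. N2 bears a formal positive charge and is doubly bonded to the terminal nitrogen N6, which bears a formal negative charge. The alkene is cyclopropene, a three-membered ring of C7, C3 and a methylene carbon; C7 and C3 each carry one hydrogen and are joined by the ring's double bond. Two bonds form: C4-C7 joins the substituted carbon of the diazo compound to one alkene carbon, and N6-C3 joins the terminal nitrogen to the other. No bond breaks outright. C4-N2 drops to a single bond, and C7-C3 drops to a single bond. N2-N6 is drawn as a double bond on each side of the arrow, and the formal charges on N2 and N6 are absent from the product. What is new in the product is a ring running through C4, N2, N6, C3 and C7, fused along C7-C3 to the three-membered ring, whose methylene carbon is carried over. C4 now bears the ethyl group, the ester group, N2 and C7, and it is drawn as a stereocentre, as are C3 and C7, each of which keeps its hydrogen. Geometries from B3LYP-D3(BJ)/def2-SVP; on them electronic energies in the gas phase, barriers from the separated molecules. This step's barrier is 6.3 kcal/mol at B3LYP-D3(BJ)/def2-SVP and 9.5 kcal/mol at B3LYP-D3(BJ)/def2-TZVP: it moves by +3.2 kcal/mol. The class's own record, 633 steps computed alike: a median move of +2.9 kcal/mol, eight of ten from +2.1 kcal/mol to +4.3 kcal/mol: this step lies inside that span. What to allow for on a next step of this class computed alike: 1.4 kcal/mol around the barrier at B3LYP-D3(BJ)/def2-SVP with the class's median added, as in eight of ten or more of these steps. Held against this step: the sum, 9.2 kcal/mol, lies 0.3 kcal/mol from the barrier at B3LYP-D3(BJ)/def2-TZVP, 9.5 kcal/mol: inside the allowance.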